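The reactant is an open-chain sulfoxide: sulfur carries a methyl group, a doubly bonded oxygen and a three-carbon chain that ends in chlorine. The whole step is `C[S@:6](=[O:5])[CH2:8][CH2:9]CCl>>C[S:6][OH:5].ClC[CH:9]=[CH2:8]`. It yields a sulfenic acid with an oxygen-hydrogen group on sulfur, and allyl chloride. As drawn, H9-O5 forms, while H9-C9 and C8-S6 both break. In the calculation, at the product end of the path the product molecules lie side by side in one complex.

Bond by bond, the Wiberg order (IAO basis, at B3LYP-D3(BJ)/def2-SVP) at the reactant end of the path, then at the transition state, then at the product end: H9-O5 0.00, 0.44, 0.83; H9-C9 0.93, 0.43, 0.02; C8-S6 0.85, 0.45, 0.01; C9-C8 1.02, 1.36, 1.92. Over the bonds that form or break (H9-O5, H9-C9 and C8-S6), and not over those that only change their order, the synchronicity at the transition state comes to 0.96; at 1 all of them would have gone through the same share of their change in bond order. H9-C9 and H9-O5 make up 50% and 50% of the stretching of the three forming and breaking bonds in the transition state's imaginary mode (1277i cm-1): the largest shares.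

In e, and once more in the order reactant end of the path, transition state, product end, the named atoms bear these IAO charges, at B3LYP-D3(BJ)/def2-SVP: H9 0.13, 0.24, 0.34; C9 -0.23, -0.28, -0.12; C8 -0.38, -0.25, -0.29; S6 1.03, 0.65, 0.32; O5 -0.88, -0.69, -0.64. S6 is the sulfoxide sulfur, bonded in the drawing to the methyl group, to O5 and to the chain carbon C8. For this atom the calculation finds that among the named atoms S6 has become more negative by 0.38 e on the way to the transition state, more than any other. S6 is no end of H9-C9 or of H9-O5; it sits next to H9-O5, being directly attached to O5. O5 is the sulfoxide oxygen, drawn with a double bond to S6 in the reactant and as the hydroxyl oxygen of the sulfenic acid in the product. In the computed charges, the largest shift toward positive charge among the named atoms on the way to the transition state is O5's: 0.19 e. For the passage of H9 from the chain carbon C9 to the sulfoxide oxygen, with C8-S6 breaking in the same step, the computed result is a 35.8 kcal/mol barrier in electronic energy above the reactant at its lowest located minimum at ωB97M-V/def2-TZVP//B3LYP-D3(BJ)/def2-SVP in the gas phase.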